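How do I read two reactions side by side when they share no molecule?

The first reaction is drawn `O/[CH:3]=[C:14](/O)N/[CH:13]=[CH:12]/[CH3:4]>>O[CH2:3][C:14]1(O)N[CH:13]1[CH:12]=[CH2:4]`, and the second reaction is drawn `C/[CH:10]=[C:7](\C)N[NH:6][CH:9]=O>>C[CH:10]([CH:9]=O)[C:7]1(C)N[NH:6]1`.

Take the first reaction and read its left side from one end to the other. C3 carries a hydroxyl group and is joined by a double bond to C14. C14 carries another hydroxyl group and a nitrogen, so each carbon of that double bond bears an oxygen. The nitrogen carries one hydrogen and leads on to C13, which is joined by a double bond to C12, and C12 ends in the methyl carbon C4. The nitrogen therefore stands between two carbon-carbon double bonds, one on each side. Mark with your pencil where the bonds to hydrogen sit: on the two oxygens, on C3, on the nitrogen, on C13, on C12 and on C4. H4 is one of the hydrogens of the methyl group.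

Now follow what changes. C4-H4 breaks, and H4 ends up on C3: C3-H4 forms. C14-C13 forms, and it closes a ring of three atoms, made of C14, C13 and the nitrogen. C14-C3 drops to a single bond, C13-C12 drops to a single bond, and C4-C12 rises to a double bond. At the transition state the reacting atoms form a ring of six atoms: H4, C3, C14, C13, C12 and C4. Read the right side next. The ring, the vinyl group on C13 and the hydroxymethyl group on C14 are all new at the end.

Each barrier is counted from the minimum at the reactant end of the path; all stand at ωB97M-V/def2-TZVP on geometries from B3LYP-D3(BJ)/def2-SVP in the gas phase. A frequency calculation at B3LYP-D3(BJ)/def2-SVP gives the zero-point and thermal terms; the temperature is 298.15 K. The barrier of the first reaction, kind by kind, in kcal/mol: 67.3 (electronic energy), 64.5 (with zero-point energy), 63.4 (enthalpy), 66.5 (free energy, harmonic, 1 atm), 66.1 (free energy, low modes after Grimme, 1 M).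

The second reaction starts from a different kind of chain. C10 carries a methyl group and one hydrogen and is joined by a double bond to C7, which carries another methyl group and a nitrogen. That nitrogen bears one hydrogen and is bonded to N6, so the chain holds a nitrogen-nitrogen single bond. N6 bears one hydrogen as well and carries the formyl group, whose carbon is C9. Here the bonds to hydrogen sit on C10, on the two methyl groups, on both nitrogens and on C9.

In the change, N6-C9 breaks, and C9 goes over to C10: C9-C10 forms. The formyl group thus moves from a nitrogen to a carbon and keeps its own hydrogen and oxygen. N6-C7 forms and closes a ring of three atoms, made of C7, N6 and the other nitrogen. C7-C10 drops to a single bond. At the transition state the reacting atoms form a ring of four atoms: C9, C10, C7 and N6. Every hydrogen stays on the atom that carries it in the drawing. At the end C10 holds its methyl group, its hydrogen, the formyl group and C7, and C7 sits in the new ring with its methyl group.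

For the second reaction, in kcal/mol: 67.0 in electronic energy, 65.7 with zero-point energy, 64.9 as an enthalpy, 67.7 as a free energy (harmonic, 1 atm), 66.9 as a free energy (low modes after Grimme, 1 M). A move of the standard state from 1 atm to 1 M changes neither free-energy barrier: one species goes in and one saddle point comes out in each reaction. What is left of the last step once the standard state is set aside, -0.4 in the first reaction and -0.8 kcal/mol in the second, is the low modes' treatment after Grimme.

Go back to the two drawings and lay one over the other. Both reactants carry a carbon-carbon double bond with a nitrogen on one of its carbons, and both products hold a ring of three atoms with nitrogen in it. In each reaction something moves onto a carbon that started in a double bond: a hydrogen in the first reaction, the formyl group in the second reaction. In each, too, one new bond closes the ring. The ring of the first reaction has two carbons and one nitrogen, and the ring of the second reaction has one carbon and two nitrogens. The first reaction keeps both its oxygens in hydroxyl groups, and the second reaction keeps its oxygen in the formyl group. The first reaction ends with a vinyl group, and the second reaction ends with the carbonyl as its one double bond.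

Put the drawings next to each other once more: in the first reaction a hydrogen is among the atoms whose bonds form or break, in the second reaction none is; both start from one molecule and end as one; the two are paired because their electronic barriers lie within 5.0 kcal/mol, their heavy atoms within three, they share no molecule and are not of one class. In electronic energy and in free energy (low modes after Grimme, 1 M) alike the two barriers lie within 1.0 kcal/mol of each other. Step by step, the first reaction's barrier less the second's changes by -1.5 with zero-point energy, by -0.3 on the way to enthalpy, by +0.3 on the way to free energy and by +0.4 kcal/mol in the last step: together -1.1 kcal/mol, from +0.3 kcal/mol in electronic energy to -0.8 kcal/mol in free energy (low modes after Grimme, 1 M); a plus raises the first reaction's barrier against the second's. No other step moves the gap as far as zero-point energy does; that step leads in 74 of every 100 pairs of this kind (a hydrogen at the changing bonds in one reaction alone; both from one molecule to one) chosen as this one is, computed alike, in which one step leads at all. Zero-point energy shifts the first reaction's barrier by -2.8 and the second reaction's by -1.3 kcal/mol; the lower of the two steps is the first reaction's.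

C4-H4, the bond that breaks, sits in the methyl group at the tip of the propenyl chain on the nitrogen. The drawings show nine bonds to hydrogen at the start of the first reaction and ten at the start of the second. Above 2,500 cm-1 the first reaction has nine modes in the reactant and eight at the saddle point, the second ten and ten; in both the first count equals the number of bonds to hydrogen atoms; in the first reaction one bond to hydrogen breaks, C4-H4, and one such mode is missing at the saddle point; in the second reaction none breaks and none is missing. Of the two zero-point steps the modes above 2,500 cm-1 give -4.4 in the first reaction and -0.5 kcal/mol in the second, the lower in the first reaction; all other modes together give +1.6 in the first and -0.8 kcal/mol in the second. In this pair, as in 79 of 100 of its kind, the lower zero-point step is that of the reaction with a hydrogen among the atoms whose bonds form or break; here every pair of the kind is counted, whichever step leads, and only the two zero-point steps are compared. The modes above 2,500 cm-1 are the stretches of the bonds to hydrogen; in the first reaction the hydrogen whose bond breaks has no such stretch at the saddle point, and that stretch's zero-point energy comes off the barrier; of the gap of 3.9 kcal/mol that the modes above 2,500 cm-1 put between the two zero-point steps, all other modes together close 2.4 kcal/mol again.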